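`C=C/[CH:8]=[N+:9](/C)[CH2-:5].COC[N:4]=[CH2:1]`

Start with the ring where the bonds change: C8, N9 and C5 from the dipole, N4 and C1 from the imine, five atoms in all. Vinyl member as drawn: `C=C/[CH:8]=[N+:9](/C)[CH2-:5].COC[N:4]=[CH2:1]>>C=C[C@H:8]1[N:9](C)[CH2:5][CH2:1][N:4]1COC`. Methyl member as drawn: `C/[N+:9]([CH2-:5])=[CH:8]/C.COC[N:4]=[CH2:1]>>COC[N:4]1[C@@H:8](C)[N:9](C)[CH2:5][CH2:1]1`. C8-N4 and C5-C1 are the two new bonds, both formed in the same step, and C8-N9 and N4-C1 each drop to a single bond. N4 keeps its methoxymethyl group and N9 its methyl group in both members.

The one thing changed is the group on C8: vinyl in one member, methyl in the other. C8 gains a bond here, and the varied group sits right on it. What does the swap do to the barrier? Does the bond at C8 respond, or does the answer sit at C5-C1, on the other end of the dipole? How evenly do the two bonds form, and where does the step end?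

Convention for everything below: here the level is ωB97M-V/def2-TZVP//B3LYP-D3(BJ)/def2-SVP in the gas phase, energies are told in electronic energy and a barrier is measured from the separated molecules, save where something else is named. Barrier, then: from the vinyl member to the methyl member the barrier in electronic energy above the separated molecules at ωB97M-V/def2-TZVP//B3LYP-D3(BJ)/def2-SVP in the gas phase goes down by 1.6 kcal/mol, from -2.2 kcal/mol to -3.8 kcal/mol.

Now each transition state, bond by bond. For how far bonds have come, the bond orders are of Wiberg's kind, in the IAO basis, at B3LYP-D3(BJ)/def2-SVP. Start at the carbon that carries the group: the share of its change in bond order that C8-N4 has made at the transition state of the vinyl member, 18%, and that at the transition state of the methyl member, 18%, are about the same. Then the other new bond, at the methylene end of the dipole: the share of its change in bond order that C5-C1 has made at the transition state of the methyl member, 30%, is smaller than that at the transition state of the vinyl member, 42%. Read within one member, at the transition state of the vinyl member, C5-C1 is further along than C8-N4. For the pair of new bonds, the mean share of their change in bond order that the two forming bonds have made at the transition state of the vinyl member, 30%, is larger than that at the transition state of the methyl member, 24%. As for where the saddle point sits, the transition state is early in both members.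

How evenly do the two change? The synchronicity at the transition state of the vinyl member, 0.60, is smaller than that at the transition state of the methyl member, 0.73. And the end of the step? The reaction energy in electronic energy between the separate, relaxed molecules of the two sides at ωB97M-V/def2-TZVP//B3LYP-D3(BJ)/def2-SVP in the gas phase for the vinyl member, -63.2 kcal/mol, is higher than that for the methyl member, -64.5 kcal/mol.

The optimised geometries carry an energy of their own: the barrier in electronic energy above the separated molecules at B3LYP-D3(BJ)/def2-SVP in the gas phase for the vinyl member, -4.9 kcal/mol, is higher than that for the methyl member, -7.4 kcal/mol.

Does the barrier go along with how far C5-C1 has come?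

In this pair the lower barrier in electronic energy above the separated molecules at ωB97M-V/def2-TZVP//B3LYP-D3(BJ)/def2-SVP in the gas phase goes with the smaller share of its change in bond order that C5-C1 has made at the transition state.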